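What sits on the atoms that react? The reaction as drawn is `FC(F)(F)C(F)(F)[C:8]1=[CH:5][CH2:1][CH2:6]1>>FC(F)(F)C(F)(F)[C:8]([CH:5]=[CH2:1])=[CH2:6]`. The reactant is a four-membered carbon ring with one double bond, the one between C8 and C5. C8 bears the pentafluoroethyl group, the one substituent on the ring. C5, its partner in the double bond, carries a single hydrogen. C1 and C6 are methylene carbons bonded to each other, with C1 attached to C5 and C6 attached to C8.

Which bond is lost? Set the two sides of the reaction next to each other. The product has no ring, and the one connection that is gone is the one between the two methylene carbons. C1-C6 breaks. This is the single bond across the ring from the double bond. No pair of atoms that stands apart in the reactant is bonded in the product, so no new connection appears.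

What becomes of the bonds that remain? C1-C5 rises to a double bond. C8-C6 rises to a double bond. C5-C8 drops to a single bond. The four ring carbons therefore end up as an open chain running C1, C5, C8, C6, with a double bond at each end and a single bond in the middle.

Does anything else change? Every hydrogen stays on its carbon: C1 and C6 keep two each and become the methylene ends of the chain, and C5 keeps its one. The pentafluoroethyl group stays on C8, which is now an inner carbon of the chain, and none of the bonds within that group changes.

What does this opening cost?

No structure was relaxed in a solvent: each number there rests on single points at the gas-phase geometries and is set against the gas phase; energies are electronic, at B3LYP-D3(BJ)/def2-SVP, the barrier counted from the minimum at the reactant end of the path; 0.5 kcal/mol or less counts as about the same. The calculation gives the ring opening a barrier of 35.1 kcal/mol in the gas phase.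

With the conductor-like model, acetonitrile lowers the barrier by 0.3 kcal/mol; toluene lowers it by 0.1 kcal/mol: both count as about the same as in the gas phase. With SMD, acetonitrile raises the barrier by 0.6 kcal/mol; toluene raises it by 0.9 kcal/mol. The two continuum models part most for toluene: SMD gives a barrier 1.0 kcal/mol higher than the conductor-like model.

By charge is meant the IAO charge. The labelled atoms are the ring carbons C1, C5, C6 and C8 as drawn: C1-C6 breaks, C1-C5 and C8-C6 rise to double bonds, and C5-C8 drops to a single bond. The labelled atoms bear about as much charge, whatever its sign, at the transition state as at the reactant end of the path. Of every 100 steps computed alike whose labelled atoms bear about as much charge, signs aside, at the transition state, acetonitrile in the conductor-like model lowers the barrier in 51, leaves it about the same in 33 and raises it in 16: this step is one of the 33 with about the same barrier; in SMD acetonitrile raises this step's barrier.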